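What the forecaster had in hand was the drawn reaction `N#CC[C:4]1=[CH:1][CH:3]=[CH:2]C[CH2:6]1>>N#CC[C:4]1=[CH:6]C[CH2:2][CH:3]=[CH:1]1`, the list of bonds that change, and the method to be used; what it lacked was every geometry and every energy. The structures alone already say a good deal. The reactant `N#CC[C:4]1=[CH:1][CH:3]=[CH:2]C[CH2:6]1` is a six-membered carbocycle with two conjugated double bonds and a cyanomethyl group on C4. C6 is a saturated ring carbon next to C4, and it carries H6. In the product `N#CC[C:4]1=[CH:6]C[CH2:2][CH:3]=[CH:1]1` the same hydrogen stands on C2, the other end of the four-carbon unit C4, C1, C3, C2. H6-C6 breaks and H6-C2 forms. As drawn, C6-C4 rises to a double bond and C4-C1 drops to a single bond. Likewise C1-C3 rises to a double bond and C3-C2 drops to a single bond. Nothing enters or leaves the molecule, and the cyanomethyl group is the same on both sides.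

From this the forecaster reasoned that the hydrogen would pass from one carbon to the other in a cyclic, delocalised arrangement. It expected the hydrogen to lie roughly midway between the two carbons, with both partial bonds stretched beyond an ordinary carbon-hydrogen bond. The forecaster judged the cyanomethyl group to be out of conjugation with the diene, so that its electronic influence on the migrating hydrogen should be weak. The forecaster argued that both sides are cyclohexadienes with the same substituent, so that the reaction should be close to thermoneutral. It reasoned that such a balance would place the transition state centrally along the path, with two partial bonds of like length. A slight asymmetry was expected, because the breaking bond sits next to the substituted carbon; the breaking bond should then be marginally the shorter of the two. On the height of the barrier the forecaster thought that hydrogen shifts in six-membered rings would be slow beside those in five-membered rings, because the termini were thought to lie farther apart and the hydrogen would have to stretch farther.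

The geometry comes before any energy. At the start of the path the optimised structure has H6-C6 measuring 1.11 Å at the reactant end of the path, and at its far end it has H6-C2 measuring 1.11 Å at the product end of the path. Between these two ordinary bonds lies the saddle point, where the new bond appears as H6-C2 measuring 1.52 Å at the transition state. On this distance, the forecast of 1.44 Å for H6-C2 was 0.08 Å too short, which counts as a hit. The bond to the carbon that gives up the hydrogen appears there as H6-C6 measuring 1.52 Å. The forecast of 1.41 Å for H6-C6 was 0.11 Å too short, which counts as a hit.

Lengths say where the hydrogen is; how the bonding is shared out is a separate question, and a definition is needed for it: by bond order is meant the Wiberg bond order in the IAO basis, by charge the IAO charge, at B3LYP-D3(BJ)/def2-SVP. The two bonds to the hydrogen come out as H6-C2 with a bond order of 0.44 at the transition state and H6-C6 with a bond order of 0.44. Around the carbon chain the calculation finds C6-C4 with a bond order of 1.38, C4-C1 with a bond order of 1.42 and C1-C3 with a bond order of 1.45, and the chain ends in C3-C2 with a bond order of 1.39. The charge on the migrating atom can be followed as well: the path starts from H6 with a charge of 0.13 e at the reactant end of the path and reaches H6 with a charge of 0.12 e at the transition state. Expressed as progress, H6-C2 has made 47% of its change in bond order, and H6-C6 has made 53% of its change in bond order. On average the two forming and breaking bonds stand at 50% of their change in bond order. As to the course of the path, the path has a single stage, and along the path H6-C6 and H6-C2 change together. Regarding the place of the saddle point along that path, the blind forecast that the transition state would be central holds: the transition state is central.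

There remains the energy, and its convention has to be fixed beforehand: barriers are counted from the reactant at its lowest located minimum; unless something else is named they are given in electronic energy, in the gas phase, at ωB97M-V/def2-TZVP//B3LYP-D3(BJ)/def2-SVP. The two sides of the equation are separated by a 0.2 kcal/mol reaction energy in electronic energy between the separate, relaxed molecules of the two sides at ωB97M-V/def2-TZVP//B3LYP-D3(BJ)/def2-SVP in the gas phase. The climb to the saddle point comes out as a 45.9 kcal/mol barrier in electronic energy above the reactant at its lowest located minimum at ωB97M-V/def2-TZVP//B3LYP-D3(BJ)/def2-SVP in the gas phase. For this quantity, the blind forecast of 36.0 kcal/mol for the barrier in electronic energy above the reactant at its lowest located minimum at ωB97M-V/def2-TZVP//B3LYP-D3(BJ)/def2-SVP in the gas phase was 9.9 kcal/mol too low.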